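The bonds to be made and broken are read from the drawn reaction, `c1cc([C:5]2=[CH:8][C@@H:9]3O[C@H:2]2[CH:7]=[CH:1]3)co1>>[CH:1]#[CH:7].c1cc(-[c:5]2[cH:2]o[cH:9][cH:8]2)co1`: C2-C7 and C9-C1 break, and every pair of atoms bonded on the product side is already bonded on the reactant side. As drawn, from left to right, this step is a retro-Diels-Alder loss of an alkyne from a 7-oxanorbornadiene to a furan. The reactant `[CH:1]1=[CH:7][C@@H:2]2O[C@H:9]1[CH:8]=[C:5]2c1ccoc1` is a bicyclic molecule with C2 and C9 as its bridgeheads, spanned by an oxygen atom, by the two-carbon unit C5 and C8, and by the two-carbon unit C1 and C7. C5-C8 is the double bond of the substituted side: C5 carries a furan ring, attached through a ring carbon that has no bond to that ring's oxygen, and C8 carries a hydrogen. C1 and C7 each carry one hydrogen and share the unsubstituted double bond. Each bridgehead bears one hydrogen as well. The break of C2-C7 and C9-C1 releases C1 and C7 as ethyne, `[CH:1]#[CH:7]`, in which C1-C7 rises to a triple bond. The other product, `c1cc(-[c:5]2[cH:8][cH:9]o[cH:2]2)co1`, holds two furan rings joined by a carbon-carbon bond; one of these rings is made up of C5, C2, C8, C9 and the bridging oxygen. In that ring, C2-C5 rises to a double bond, C8-C9 rises to a double bond and C5-C8 drops to a single bond. Geometries, harmonic frequencies and energies are all computed at B3LYP-D3(BJ)/def2-SVP in the gas phase; the two reaction energies told here are taken between the separate, relaxed molecules of the two sides, as the product side's energy less the reactant side's; the class is one in which one molecule becomes two; each species counts as an ideal gas at 1 atm, 298.15 K. For this step the calculation gives a reaction energy of 15.8 kcal/mol in electronic energy and of 0.8 kcal/mol in free energy: its correction is -15.0 kcal/mol. One molecule ends as two, so vibration has turned into free motion: the entropy term alone comes to -12.4 kcal/mol; zero-point energy and thermal enthalpy make up the other -2.6 kcal/mol of the correction. Over all 8,144 computed steps in which one molecule becomes two, whatever their class, none larger than 24 non-hydrogen atoms, the middle one of the corrections is -15.1 kcal/mol; four in five stay between -17.1 kcal/mol and -13.3 kcal/mol; a step of an unknown class can go by this: take 15.1 kcal/mol off its electronic reaction energy, give or take 2.0 kcal/mol. That margin comes from the steps counted, most of which lose a small molecule, and does not hold for every class: many steps that split a molecule take off about 18 kcal/mol. Set apart as this class, 242 counted steps show a median correction of -15.6 kcal/mol, with -17.3 kcal/mol to -14.8 kcal/mol for four in five; the step told here stands inside that range. The reaction energy in free energy of a further step of this class is estimated by its electronic reaction energy less 15.6 kcal/mol, the margin being 1.7 kcal/mol (how far that range reaches from its median); a margin here is on the correction alone, not on the reaction energy's own accuracy. For this step the coarser estimate is 0.7 kcal/mol, the computed value 0.8 kcal/mol: 0.1 kcal/mol away, inside the coarser rule's margin of 2.0 kcal/mol. With the class known, 15.8 kcal/mol less 15.6 kcal/mol comes to 0.2 kcal/mol, which leaves 0.6 kcal/mol to the computed 0.8 kcal/mol, inside the class's margin of 1.7 kcal/mol; on this step the rule by the count of molecules is the closer of the two.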